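Begin with the ring of six atoms in which the bonds change, and keep the drawn step in front of you: `CC[C:7]#[C:1][CH2:3][B:8]1OCCO1.FC(F)[CH:9]=[O:4]>>CC[C:7](=[C:1]=[CH2:3])[C@H:9](C(F)F)[O:4][B:8]1OCCO1`. The step drawn here, read from left to right, is a propargylboration of an aldehyde, in which the far end of the triple bond takes the carbonyl carbon over a ring of six. Partner A is `CC[C:7]#[C:1][CH2:3][B:8]1OCCO1`, which bears C1, C3, C7 and B8, and partner B is `[O:4]=[CH:9]C(F)F`, which bears O4 and C9.

Now walk round that ring: C7, C1, C3, B8, O4, C9, and back to C7. What has to happen on it? You need two new bonds: C7-C9 forms and B8-O4 forms. One is lost: C3-B8 breaks. Look at the bonds in between as well: the triple bond C7-C1 ends as a double bond, C1-C3 rises to a double bond, and O4-C9 drops to a single bond. Which groups stand nearby? C7 carries an ethyl group, C9 carries a hydrogen and a difluoromethyl group, C3 is a methylene end, and B8 keeps the two oxygens of its own ring. Three questions stay open. What does the top of the path look like? Which partner gives up electrons? How high is the climb?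

Start with the shape of the top. The optimised structure has C7-C9 at 2.29 Å and B8-O4 at 1.58 Å and C3-B8 at 1.70 Å at the transition state. Set these beside the ends of the path, with C3-B8 measuring 1.58 Å at the reactant end of the path, C7-C9 measuring 1.53 Å at the product end of the path and B8-O4 measuring 1.35 Å. The charges are IAO charges and the bond orders are of Wiberg's kind, in the IAO basis, at B3LYP-D3(BJ)/def2-SVP. How far has each bond come? B8-O4 has made 57% of its change in bond order at the transition state, while C7-C9 has made 25% of its change in bond order. For the bond that breaks, C3-B8 has made 24% of its change in bond order. And the sequence? Along the path C3-B8 lags behind B8-O4. The path runs in two stages through a single transition state, with no minimum between them. Where does that place the saddle point between reactant and product? The transition state is early.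

Which partner gives electrons? Partner B has given up 0.05 e of charge at the transition state, and partner A has taken up 0.05 e of charge at the transition state.

Now for the heights. Unless something else is named, an energy here is an electronic energy at PBE0-D3(BJ)/def2-TZVP on geometries from B3LYP-D3(BJ)/def2-SVP in the gas phase and a barrier is counted from the separated molecules. How high is the climb? The calculation gives a 0.2 kcal/mol barrier in electronic energy above the separated molecules at PBE0-D3(BJ)/def2-TZVP//B3LYP-D3(BJ)/def2-SVP in the gas phase. Next comes an 8.7 kcal/mol barrier in electronic energy above the complex of the two partners at PBE0-D3(BJ)/def2-TZVP//B3LYP-D3(BJ)/def2-SVP in the gas phase. What does it cost to bend each partner into shape? The electronic distortion energy of partner A at B3LYP-D3(BJ)/def2-SVP in the gas phase, 32.0 kcal/mol, is larger than that of partner B, 9.8 kcal/mol. Once bent, the partners feel an electronic interaction energy of -45.4 kcal/mol between the two distorted partners at the transition state at B3LYP-D3(BJ)/def2-SVP in the gas phase. Where does the step end? The calculation closes it with a reaction energy of -48.3 kcal/mol in electronic energy between the separate, relaxed molecules of the two sides at PBE0-D3(BJ)/def2-TZVP//B3LYP-D3(BJ)/def2-SVP in the gas phase.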